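`Cc1[nH]c(=O)c(C(=O)C(C)(C)C)cc1[C:7](C)=[O:5].[IrH+:4]<-1<-2<-3<-4<-5(<-[c]6([c]2([c-]3(C)[c]5([c]46C)C)C)C)[O:2]CC[NH:1]1C`

The organic partner is a pyridone ring, and the ketone that matters here is bonded to that ring through C7: an acetyl group, with O5 on C7 and a methyl group beside it. The same ring also holds a methyl group next to its nitrogen and a second ketone ending in a tert-butyl group, and the drawing leaves both as they are. You asked what this pyridone ketone does beside the iridium hydride complex, and here is the step: `Cc1[nH]c(=O)c(C(=O)C(C)(C)C)cc1[C:7](C)=[O:5].[IrH+:4]<-1<-2<-3<-4<-5(<-[c]6([c]2([c-]3(C)[c]5([c]46C)C)C)C)[O:2]CC[NH:1]1C>>Cc1[nH]c(=O)c(C(=O)C(C)(C)C)cc1[C@H:7](C)[OH:5].[Ir+:4]1<-2<-3<-4<-5([O:2]CC[N:1]1C)<-[c-]1(C)[c]5(C)[c]4([c]2([c]31C)C)C`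

The step is the reduction of a carbonyl group by an iridium hydride and the amine bound beside it. In the starting complex Ir4 carries pentamethylcyclopentadienyl and an amino alkoxide. The alkoxide oxygen O2 and the nitrogen N1 are joined by an ethylene bridge, which makes a chelate ring on the metal, and N1 carries a methyl group. Both geometries and energies were computed with OrbMol v2, which is a neural network potential. As drawn, C7-H4 and O5-H1 form, and Ir4-H4 and N1-H1 break. On the end side, C7 is a stereocentre in a secondary alcohol, and N1 is an amide nitrogen bonded to Ir4, with its bridge and methyl group in place. The two molecules make up a single complex at the start and at the end. The whole is neutral, as the charges drawn on the metal and on its ring cancel.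

The drawing leaves several things open. How do the partners lie against each other? Do the two hydrogens travel one after the other, or in one event? What does the carbonyl group do on the way to the alcohol? Does the metal keep its grip on the chelate? And how much energy does the whole passage cost?

In the arrangement computed, the aromatic ring on C7 faces the ring ligand of Ir4. Follow the hydrogen that leaves the metal. Ir4-H4 moves from 1.60 Å in the reactant form to 2.00 Å in the transition state. At the transition state C7-H4 is 1.20 Å, in the product form 1.10 Å. Now follow the hydrogen on nitrogen. N1-H1 is 1.01 Å in the reactant form and 1.14 Å at the saddle. In the product form O5-H1 is 0.98 Å. The saddle-point length of O5-H1 is left out, as the method fixes it less well. The hydride still bridges metal and carbon at the saddle point, nearer to carbon, while the proton is on the move. At the saddle point the angle Ir4-H4-C7 comes to 153°, and the angle N1-H1-O5 measures 171° in the transition state. The carbonyl group goes along with them. O5-C7 passes from 1.22 Å through 1.34 Å in the transition structure to 1.41 Å. Look last at the chelate on the metal. In the reactant form Ir4-N1 is 2.17 Å, at the transition state 2.10 Å, in the product form 1.96 Å. In the reactant form Ir4-O2 is 2.07 Å, at the saddle point 2.00 Å, in the product form 1.97 Å.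

Now for the energies. OrbMol v2 approximates ωB97M-V/def2-TZVPD, and a small network trained at this level on similar steps corrected the electronic energies. Zero-point energy is left out of the electronic energies, and a hydrogen moves in this step. Counting starts at the starting minimum, with gas-phase electronic energy. This step has a 21.5 kcal/mol barrier. The barrier is counted from one conformer and arrangement of the partners, and a lower one may exist. The step ends 2.9 kcal/mol above its start, and that leaves 18.6 kcal/mol for the reverse step.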